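`c1coc([C@H:11]2[C@H:2]3[CH:1]=[CH:5][C@H:3]([CH:7]=[CH:6]3)[CH2:8]2)n1`

How far along its path does the saddle point of this step lie, and does the step go with its class?

Begin with the bonds that have to be made and broken, C2-C11, C3-C8 and C8-C11, and read them in the reaction as drawn: `c1coc([C@H:11]2[C@H:2]3[CH:1]=[CH:5][C@H:3]([CH:7]=[CH:6]3)[CH2:8]2)n1>>[cH:5]1[cH:1][cH:2][cH:6][cH:7][cH:3]1.c1coc([CH:11]=[CH2:8])n1`. As drawn, from left to right, this step is a retro-Diels-Alder loss of an alkene from a bicyclooctadiene to an arene.

Let us go through the reactant atom by atom, since everything rests on how it is joined up. Two bridgehead carbons, C2 and C3, are linked by three bridges of two carbons each. One bridge is made of C1 and C5, with the double bond C1-C5 between them; C1 sits on C2 and C5 sits on C3. Another is made of C6 and C7, with the double bond C7-C6; C6 sits on C2 and C7 sits on C3. The third bridge is saturated: C11 sits on C2, C8 sits on C3, and C8-C11 is a single bond.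

Now for the changes. C2-C11 breaks, and C3-C8 breaks. These two bonds tie the saturated bridge to the rest of the cage. No bond forms between atoms that were apart in the reactant, and every other change is one of order between atoms already joined. C8-C11 rises to a double bond, and that pair of carbons leaves as the alkene `C=Cc1ncco1`. The remaining six carbons already stand in a closed ring in the reactant, running C2, C1, C5, C3, C7, C6 and back to C2, and they come away as the arene `[cH:5]1[cH:1][cH:2][cH:6][cH:7][cH:3]1`. In that ring C2-C1, C2-C6, C5-C3 and C3-C7 gain double-bond character, while C1-C5 and C7-C6 go from drawn double bonds to ring bonds of the arene.

What does the step carry at these atoms? C11 bears one hydrogen and an oxazole ring, attached through the ring carbon that stands between the ring oxygen and the ring nitrogen. C8 is a methylene with two hydrogens and no other group. C2, C3, C1, C5, C6 and C7 each carry one hydrogen, and the arene comes away with no substituent. The oxazole ring therefore stands next to the bridgehead C2, while the bridgehead C3 has the plain methylene as its neighbour. In the alkene the oxazole ring stays on C11, and C8 is the methylene end.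

A bond's progress is the share made of its change in Wiberg bond order from end to end of the path; the energies, electronic, in the gas phase, at B3LYP-D3(BJ)/def2-SVP, count from the minimum at the reactant end of the path. The barrier comes to 22.4 kcal/mol, the reaction energy to -14.5 kcal/mol. The saddle point has C2-C11 at 2.27 Å (bond order 0.37) and C3-C8 at 1.93 Å (bond order 0.58). There the two breaking bonds have come 50% of their way on the mean; in its class, 43 steps computed alike, the median is 50% and eight of ten lie between 49% and 50%: this step lies at the upper edge of that span. Halved at the median of their reaction energies, -10.3 kcal/mol, these steps show a median of 49% at the saddle points of the more downhill half and of 50% in the other half: in this class the two halves do not part clearly; this step is of the more downhill half. Three classes computed alike, in the order of their median reaction energies, each with that median and with the median of how far the bonds have come at its saddle points: 274 steps of the kind a retro-Diels-Alder loss of dinitrogen from a 3,6-dihydropyridazine to a diene: -31.5 kcal/mol, 38%; this step's own class, 43 steps: -10.3 kcal/mol, 50%; 46 steps of the kind a 1,3-shift of a silyl group from nitrogen to oxygen: +9.2 kcal/mol, 51%. With the geometries unchanged, a better level, ωB97M-V/def2-TZVP, gives this step a barrier of 30.8 kcal/mol and a reaction energy of -7.5 kcal/mol. At ωB97M-V/def2-TZVP the median reaction energy for this step's class would be about -5 kcal/mol in place of -10.3 kcal/mol.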